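How far toward its new ring has this step come when it reaches the saddle point? The reaction as drawn is `CC[C:3]#[N+:9][N-:4]C.C[C:7](c1ccoc1)=[O:6]>>CC[C:3]1=[N:9][N:4](C)[C@:7](C)(c2ccoc2)[O:6]1`. As drawn, from left to right, this step is a 1,3-dipolar cycloaddition of a nitrile imine to a carbonyl group. Partner A is `CC[C:3]#[N+:9][N-:4]C`, which bears C3, N4 and N9, and partner B is `C[C:7](=[O:6])c1ccoc1`, which bears O6 and C7. Reading the two sides, two bonds have to form, C3-O6 and N4-C7, and they close a ring through C3, N9, N4, C7 and O6. O6-C7 drops to a single bond, and C3-N9 drops from a triple to a double bond. C3 bears an ethyl group, N4 a methyl group, and C7 a methyl group and a furan ring.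

Does the path pause at an intermediate on the way? Along the path the bonds change in one stage. What does the saddle point look like, then? The optimised structure has 2.09 Å for C3-O6 and 2.21 Å for N4-C7 at the transition state. For scale, the new ring has C3-O6 measuring 1.37 Å at the product end of the path and N4-C7 measuring 1.49 Å.

Lengths alone leave open how much bonding exists at that point, and a second measure is needed. The bond orders are of Wiberg's kind, in the IAO basis and the charges are IAO charges, at B3LYP-D3(BJ)/def2-SVP. The bond order of C3-O6 at the transition state, 0.24, and that of N4-C7, 0.28, are about the same. On average the two forming bonds stand at 26% of their change in bond order at the transition state, and the pair shows a synchronicity of 0.87 at the transition state. What remains of the carbonyl group? The same structure keeps an O6-C7 bond order of 1.52 at the transition state. Where between the two ends does that place the saddle point? This is an early transition state.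

Which partner gives electrons? The charges settle this: partner A has given up 0.17 e of charge at the transition state, and partner B has taken up 0.17 e of charge at the transition state. On C3 the calculation has -0.03 e on C3 at the reactant end of the path and 0.16 e on C3 at the transition state. The frontier orbitals can be set beside this: the gap from the HOMO of partner A to the LUMO of partner B at B3LYP-D3(BJ)/def2-SVP, 4.4 eV, is smaller than the gap from the HOMO of partner B to the LUMO of partner A at B3LYP-D3(BJ)/def2-SVP, 6.5 eV.

A sceptic next asks what it costs to bend each partner into shape, and how high the climb is. Before any energy, the convention: unless something else is named, barriers are counted from the separated molecules and given in electronic energy, in the gas phase, at ωB97M-V/def2-TZVP//B3LYP-D3(BJ)/def2-SVP. For the bending, the electronic distortion energy of partner A at B3LYP-D3(BJ)/def2-SVP in the gas phase, 16.6 kcal/mol, is larger than that of partner B, 6.2 kcal/mol. Opposite those costs stands an electronic interaction energy of -23.0 kcal/mol between the two distorted partners at the transition state at B3LYP-D3(BJ)/def2-SVP in the gas phase. How high is the barrier itself? The calculation gives a 2.6 kcal/mol barrier at ωB97M-V/def2-TZVP//B3LYP-D3(BJ)/def2-SVP in the gas phase, in electronic energy, above the separated molecules. And where does the step end? The computed path ends at a -55.9 kcal/mol reaction energy at ωB97M-V/def2-TZVP//B3LYP-D3(BJ)/def2-SVP in the gas phase, in electronic energy, between the separate, relaxed molecules of the two sides.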